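`CO[C:5](=[O:2])[CH-:4][N+:7]#[C:6]C(F)F`

Let us put C6 on the board, the one position that changes, and write beside it the twelve groups we try there: difluoromethyl, 2-furyl, 4-fluorophenyl, methoxymethyl, 4-acetylphenyl, propyl, trifluoromethyl, 4-methoxyphenyl, 3-pyridyl, phenyl, 4-(methoxycarbonyl)phenyl and isopropyl. Here is the reaction with the difluoromethyl group in place: `CO[C:5](=[O:2])[CH-:4][N+:7]#[C:6]C(F)F>>CO[c:5]1[o:2][c:6](C(F)F)[n:7][cH:4]1`.

Everything apart from that group is common to all twelve. We read the reactant from left to right: a methoxy group on C5, the carbonyl oxygen O2 on the same carbon, then C4 with a formal negative charge, then N7 with a formal positive charge, triple-bonded to C6. The product carries a five-membered ring holding one oxygen and one nitrogen, and both formal charges are gone. Going round that ring we meet O2, C5, C4, N7 and C6. One new bond is drawn: C6-O2 forms and closes the ring. No bond breaks as drawn. C5-O2 drops to a single bond, C6-N7 drops to a double bond, and C4-C5 rises to a double bond. The methoxy group stays on C5, and C6 keeps its group.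

Now, where does the variation sit? Each group is bonded directly to C6, the carbon that receives O2. Seven groups reach C6 through a ring carbon, as in `CO[C:5](=[O:2])[CH-:4][N+:7]#[C:6]c1ccco1`: 2-furyl, 3-pyridyl, phenyl, 4-fluorophenyl, 4-methoxyphenyl, 4-acetylphenyl and 4-(methoxycarbonyl)phenyl. In the last four of these, the substituent stands on the ring carbon opposite the one bonded to C6. The other five reach C6 through an open-chain carbon, as in `COC(=O)[CH-][N+]#CC(C)C`: propyl, isopropyl, methoxymethyl, difluoromethyl and trifluoromethyl. That carbon bears fluorine in difluoromethyl and trifluoromethyl, and oxygen in methoxymethyl. In isopropyl the chain branches there.

That gives us two sets to hold in mind. How high is the climb from the reactant to the ring-closing transition state for each group, and do the two sets stand apart? Unless something else is named, an energy here is an electronic energy at ωB97M-V/def2-TZVP on geometries from B3LYP-D3(BJ)/def2-SVP in the gas phase and a barrier is counted from the reactant at its lowest located minimum.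

We take the groups in pairs, and most pairs cross our two sets. Beginning with one group from each set, the barrier in electronic energy above the reactant at its lowest located minimum at ωB97M-V/def2-TZVP//B3LYP-D3(BJ)/def2-SVP in the gas phase for the difluoromethyl member, 7.6 kcal/mol, and that for the 2-furyl member, 6.8 kcal/mol, are about the same. The next pair crosses in the same way: the barrier in electronic energy above the reactant at its lowest located minimum at ωB97M-V/def2-TZVP//B3LYP-D3(BJ)/def2-SVP in the gas phase for the 4-fluorophenyl member, 7.2 kcal/mol, and that for the methoxymethyl member, 7.3 kcal/mol, are about the same. A ketone-bearing ring meets a straight chain in the third pair, where the barrier in electronic energy above the reactant at its lowest located minimum at ωB97M-V/def2-TZVP//B3LYP-D3(BJ)/def2-SVP in the gas phase for the 4-acetylphenyl member, 5.1 kcal/mol, is lower than that for the propyl member, 6.3 kcal/mol. With the three fluorines on the chain side and the methoxy-bearing ring opposite, the barrier in electronic energy above the reactant at its lowest located minimum at ωB97M-V/def2-TZVP//B3LYP-D3(BJ)/def2-SVP in the gas phase for the trifluoromethyl member, 7.4 kcal/mol, and that for the 4-methoxyphenyl member, 7.3 kcal/mol, are about the same. Two ring groups that differ by one ring atom come next, and there the barrier in electronic energy above the reactant at its lowest located minimum at ωB97M-V/def2-TZVP//B3LYP-D3(BJ)/def2-SVP in the gas phase for the 3-pyridyl member, 6.2 kcal/mol, and that for the phenyl member, 6.2 kcal/mol, are about the same. An ester-bearing ring and the branched chain close our round: the barrier in electronic energy above the reactant at its lowest located minimum at ωB97M-V/def2-TZVP//B3LYP-D3(BJ)/def2-SVP in the gas phase for the 4-(methoxycarbonyl)phenyl member, 5.1 kcal/mol, and that for the isopropyl member, 5.3 kcal/mol, are about the same. All twelve lie within a range of 2.5 kcal/mol between the lowest and the highest value of the barrier in electronic energy above the reactant at its lowest located minimum at ωB97M-V/def2-TZVP//B3LYP-D3(BJ)/def2-SVP in the gas phase in the series.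

Which other quantity changes from group to group along with the barrier? We ask about one quantity at a time. Bond orders are Wiberg bond orders in the IAO basis and charges are IAO charges, at B3LYP-D3(BJ)/def2-SVP. As for the place of the saddle point along the path, the transition state is early in all twelve members.

How far apart are C6 and O2 at that point? In rising order of the length of C6-O2 at the transition state: the 2-furyl member, 2.07 Å; the difluoromethyl member, 2.17 Å, and the methoxymethyl member, 2.17 Å, and the propyl member, 2.19 Å, and the isopropyl member, 2.20 Å, and the trifluoromethyl member, 2.20 Å, about the same; the 4-(methoxycarbonyl)phenyl member, 2.25 Å, and the 4-acetylphenyl member, 2.25 Å, and the 4-methoxyphenyl member, 2.25 Å, and the 3-pyridyl member, 2.26 Å, and the 4-fluorophenyl member, 2.26 Å, and the phenyl member, 2.26 Å, about the same. Does this distance go along with the barrier?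

Among the twelve members, in seventeen of the nineteen pairs that differ in both, the lower barrier in electronic energy above the reactant at its lowest located minimum at ωB97M-V/def2-TZVP//B3LYP-D3(BJ)/def2-SVP in the gas phase goes with the longer C6-O2 distance at the transition state, in the other two with the shorter; in fifteen further pairs the barrier differs though that distance does not.

Now O2, the oxygen of the new bond. In rising order of the charge on O2 at the transition state: the 3-pyridyl member, -0.51 e, and the 4-fluorophenyl member, -0.51 e, and the 4-methoxyphenyl member, -0.51 e, and the phenyl member, -0.51 e, and the 4-(methoxycarbonyl)phenyl member, -0.50 e, and the 4-acetylphenyl member, -0.50 e, and the isopropyl member, -0.50 e, and the propyl member, -0.50 e, and the methoxymethyl member, -0.49 e, about the same; the difluoromethyl member, -0.46 e, and the 2-furyl member, -0.45 e, and the trifluoromethyl member, -0.44 e, about the same.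

We turn to C6, the carbon that bears the group, and go through our two sets. Among the chain groups with a heteroatom on the attached carbon, the calculation has a charge of 0.04 e on C6 at the transition state of the trifluoromethyl member, a charge of 0.09 e on C6 at the transition state of the difluoromethyl member and a charge of 0.14 e on C6 at the transition state of the methoxymethyl member. The two plain chains carry a charge of 0.17 e on C6 at the transition state of the propyl member and a charge of 0.17 e on C6 at the transition state of the isopropyl member. On the ring side we find a charge of 0.11 e on C6 at the transition state of the 2-furyl member, a charge of 0.22 e on C6 at the transition state of the 3-pyridyl member and a charge of 0.23 e on C6 at the transition state of the phenyl member. Next stand a charge of 0.23 e on C6 at the transition state of the 4-fluorophenyl member and a charge of 0.22 e on C6 at the transition state of the 4-methoxyphenyl member. The two groups with a carbonyl on the ring complete the list, with a charge of 0.23 e on C6 at the transition state of the 4-acetylphenyl member and a charge of 0.23 e on C6 at the transition state of the 4-(methoxycarbonyl)phenyl member. Does the charge on C6 go along with the barrier?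

Among the twelve members, in twenty-two of the twenty-four pairs that differ in both, the lower barrier in electronic energy above the reactant at its lowest located minimum at ωB97M-V/def2-TZVP//B3LYP-D3(BJ)/def2-SVP in the gas phase goes with the more positive charge on C6 at the transition state, in the other two with the less positive; in ten further pairs the barrier differs though that charge does not.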